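The groups on and next to the reacting atoms can be read straight from the drawn reaction, `O=[S@@:9](c1ccccn1)[O:1][CH2:3][CH:7]=[CH2:8]>>O=[S@:9](c1ccccn1)([CH2:8][CH:7]=[CH2:3])=[O:1]`. As drawn, from left to right, this step is a [2,3] rearrangement of an allyl sulfinate to an allyl sulfone. In the reactant, the sulfur S9 carries three groups: an unlabelled oxygen joined by a double bond, a pyridine ring attached through the ring carbon beside the nitrogen, and the singly bonded oxygen O1. O1 links S9 to the allyl chain at C3, a methylene carbon. C3 is bonded to C7, which bears one hydrogen, and C7 is joined by a double bond to C8, the methylene carbon at the other end of the chain. The product is a sulfone: its sulfur bears the pyridine ring, two doubly bonded oxygens and the allyl chain, attached through carbon. The new bond on the product side is C8-S9, and the bond that is gone is C3-O1. O1-S9 rises to a double bond. C8-C7 drops to a single bond, while C7-C3 rises to a double bond. The sulfur of the reactant is drawn as a stereocentre; the plain structure of the product shows none at sulfur, which bears two doubly bonded oxygens. The geometries come from B3LYP-D3(BJ)/def2-SVP and stay the same at both levels; by reaction energy is meant the difference between the reactant and the product, each at its lowest located minimum; the comparison is of electronic energies in the gas phase. For this step the calculation gives a reaction energy of -10.8 kcal/mol at M06-2X/def2-TZVP and of -12.8 kcal/mol at ωB97M-V/def2-TZVP, a shift of -2.0 kcal/mol. Among the 97 steps counted for this class, the shift has its median at -2.1 kcal/mol; -2.4 kcal/mol to -1.8 kcal/mol holds eight of ten; among those counted, this step lies inside that span. As to a further step of the class, the reaction energy at ωB97M-V/def2-TZVP is estimated as the one at M06-2X/def2-TZVP less 2.1 kcal/mol, give or take 0.3 kcal/mol, as far as that span reaches from the median; what the margin covers is the shift's spread among the counted steps, not the error of either level. For this step the rule yields -10.8 kcal/mol less 2.1 kcal/mol, that is -12.9 kcal/mol; the calculation at ωB97M-V/def2-TZVP has -12.8 kcal/mol, a gap of 0.1 kcal/mol, inside the margin.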